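Two bonds change in `C[Si](C)(C)[C:8]1=[CH:9][CH:5]=[CH:6][C@@:2]1(C)[CH:7]=O>>C[Si](C)(C)[C@@:8]1([CH:7]=O)[C:2](C)=[CH:6][CH:5]=[CH:9]1`: C7-C8 forms and C7-C2 breaks. As drawn, from left to right, this step is a [1,5]-sigmatropic shift of an acyl group around a cyclopentadiene ring. What has to be known about this step, and what does the drawing settle already? The five-membered ring holds C2, C6, C5, C9 and C8. In the reactant C2 carries the methyl group and the formyl group, whose carbon is C7, while C8 carries the trimethylsilyl group and stands in a ring double bond. In the product C7 is bonded to C8, next to the trimethylsilyl group, and C2 keeps its methyl group. The ring's double bonds move as well: C2-C6 and C9-C5 rise to double bonds, and C8-C9 and C5-C6 drop to single bonds.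

The drawing says nothing about energy. How high is the saddle point between these two structures? From which zero is it counted? Does the answer change with another method on the same geometries, or with another medium? Each question needs its own number, and a figure quoted alone hides the choices behind it.

A convention has to come first: here the level is ωB97M-V/def2-TZVP//B3LYP-D3(BJ)/def2-SVP in the gas phase, energies are told in electronic energy and a barrier is measured from the reactant at its lowest located minimum, save where something else is named. On that footing the calculation gives a 14.5 kcal/mol barrier above the reactant at its lowest located minimum, in electronic energy at ωB97M-V/def2-TZVP//B3LYP-D3(BJ)/def2-SVP in the gas phase.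

Now the zero. One molecule rearranges here, so there are no separated partners and no complex to choose between. What remains to check is the minimum at the reactant end of the path, a starting point of its own. That minimum yields a 14.5 kcal/mol barrier above the minimum at the reactant end of the path, in electronic energy at ωB97M-V/def2-TZVP//B3LYP-D3(BJ)/def2-SVP in the gas phase.

Next the method. What does each level give if the structures stay untouched? Keeping the structures of the saddle point and of the minima on both sides as B3LYP-D3(BJ)/def2-SVP gave them, the barrier in electronic energy above the reactant at its lowest located minimum in the gas phase is 13.8 kcal/mol at B3LYP-D3(BJ)/def2-SVP, 13.1 kcal/mol at M06-2X/6-311+G(d,p), 14.7 kcal/mol at ωB97X-D/6-311+G(d,p) and 14.5 kcal/mol at ωB97M-V/def2-TZVP. A sceptic then asks how far each value lies from that of the level that produced the geometries. For one comparison, going from B3LYP-D3(BJ)/def2-SVP to M06-2X/6-311+G(d,p)//B3LYP-D3(BJ)/def2-SVP, in electronic energy in the gas phase, moves the barrier, counted from the reactant at its lowest located minimum, by 0.7 kcal/mol: the two values count as about the same. For the other, going from B3LYP-D3(BJ)/def2-SVP to ωB97X-D/6-311+G(d,p)//B3LYP-D3(BJ)/def2-SVP, in electronic energy in the gas phase, moves the barrier, counted from the reactant at its lowest located minimum, by 0.9 kcal/mol: the two values count as about the same.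

Last comes the medium. What does a continuum around the molecule do to the count, in each of two solvents and under each of two models? At B3LYP-D3(BJ)/def2-SVP, in electronic energy, a conductor-like polarizable continuum model of acetonitrile in place of the gas phase moves the barrier, counted from the reactant at its lowest located minimum, by 0.6 kcal/mol: the two values count as about the same. Alongside it, at B3LYP-D3(BJ)/def2-SVP, in electronic energy, the SMD (solvation model based on density) continuum model of acetonitrile in place of the gas phase moves the barrier, counted from the reactant at its lowest located minimum, by 0.7 kcal/mol: the two values count as about the same. For the other solvent, at B3LYP-D3(BJ)/def2-SVP, in electronic energy, a conductor-like polarizable continuum model of toluene in place of the gas phase moves the barrier, counted from the reactant at its lowest located minimum, by 0.4 kcal/mol: the two values count as about the same. With the second model, at B3LYP-D3(BJ)/def2-SVP, in electronic energy, the SMD (solvation model based on density) continuum model of toluene in place of the gas phase moves the barrier, counted from the reactant at its lowest located minimum, by 0.4 kcal/mol: the two values count as about the same.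

One question remains: where does the step lead? The step has a reaction energy of -3.3 kcal/mol between the minima at the two ends of the path, in electronic energy at B3LYP-D3(BJ)/def2-SVP in the gas phase. It also has a reaction energy of -2.3 kcal/mol between the minima at the two ends of the path, in electronic energy at ωB97M-V/def2-TZVP//B3LYP-D3(BJ)/def2-SVP in the gas phase.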